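`O=c1o[cH:6][c:8](Cl)[cH:5][cH:1]1.CC(=O)[C:7]#[CH:9]`

The bonds to be made are C1-C7 and C6-C9, and the reaction as drawn is `O=c1o[cH:6][c:8](Cl)[cH:5][cH:1]1.CC(=O)[C:7]#[CH:9]>>CC(=O)[C:7]1=[CH:9][C@H:6]2OC(=O)[C@@H:1]1[CH:5]=[C:8]2Cl`. Two bonds form, and none is drawn as breaking. On the pyrone side, C5-C8 rises to a double bond, C1-C5 drops to a single bond and C8-C6 drops to a single bond. On the alkyne side, the triple bond C7-C9 becomes a double bond. The carbonyl carbon and the ring oxygen of the pyrone stay in place and end as a bridge between C1 and C6, with the chlorine on C8 and the acetyl group on C7.

As drawn, from left to right, this step is a Diels-Alder reaction of a 2-pyrone with an alkyne.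

How high is the saddle point between these two molecules, and which number can carry the name of barrier? What follows is electronic energy at ωB97M-V/def2-TZVP on geometries from B3LYP-D3(BJ)/def2-SVP in the gas phase wherever nothing else is named, with each barrier counted from the separated molecules. On that footing the step has a barrier of 17.3 kcal/mol at ωB97M-V/def2-TZVP//B3LYP-D3(BJ)/def2-SVP in the gas phase, in electronic energy, above the separated molecules.

What happens to that figure once the vibrations of the nuclei enter, starting from their zero-point level? The calculation arrives at a barrier of 18.2 kcal/mol at ωB97M-V/def2-TZVP//B3LYP-D3(BJ)/def2-SVP in the gas phase, in electronic energy with zero-point energy, above the separated molecules. Seen as a shift, going from electronic energy to electronic energy with zero-point energy at B3LYP-D3(BJ)/def2-SVP in the gas phase moves the barrier, counted from the separated molecules, by 0.9 kcal/mol, which counts as about the same.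

What does enthalpy make of it? The step shows a barrier of 17.7 kcal/mol at ωB97M-V/def2-TZVP//B3LYP-D3(BJ)/def2-SVP in the gas phase, in enthalpy, above the separated molecules. As a shift, going from electronic energy to enthalpy at B3LYP-D3(BJ)/def2-SVP in the gas phase moves the barrier, counted from the separated molecules, by 0.4 kcal/mol, which counts as about the same.

And the free energy, the number that usually goes with a rate? Taken for activation, it is the difference between the saddle point and the reactants in their standard state, and it is the height that enters the rate constant in transition state theory. Here the step has a barrier of 31.2 kcal/mol at ωB97M-V/def2-TZVP//B3LYP-D3(BJ)/def2-SVP in the gas phase, in free energy (harmonic, 1 atm), above the separated molecules. Going from electronic energy to free energy (harmonic, 1 atm) at B3LYP-D3(BJ)/def2-SVP in the gas phase raises the barrier, counted from the separated molecules, by 13.9 kcal/mol.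

How much hangs on the way the low modes are treated? The computed value becomes a barrier of 31.8 kcal/mol at ωB97M-V/def2-TZVP//B3LYP-D3(BJ)/def2-SVP in the gas phase, in free energy (low modes after Grimme, 1 atm), above the separated molecules. Going from electronic energy to free energy (low modes after Grimme, 1 atm) at B3LYP-D3(BJ)/def2-SVP in the gas phase raises the barrier, counted from the separated molecules, by 14.5 kcal/mol.

Which standard state is meant, then? The other one on hand brings a barrier of 29.3 kcal/mol at ωB97M-V/def2-TZVP//B3LYP-D3(BJ)/def2-SVP in the gas phase, in free energy (harmonic, 1 M), above the separated molecules. Going from electronic energy to free energy (harmonic, 1 M) at B3LYP-D3(BJ)/def2-SVP in the gas phase raises the barrier, counted from the separated molecules, by 12.0 kcal/mol. With the low modes treated as in the paragraph above, this same standard state brings a barrier of 29.9 kcal/mol at ωB97M-V/def2-TZVP//B3LYP-D3(BJ)/def2-SVP in the gas phase, in free energy (low modes after Grimme, 1 M), above the separated molecules. Going from electronic energy to free energy (low modes after Grimme, 1 M) at B3LYP-D3(BJ)/def2-SVP in the gas phase raises the barrier, counted from the separated molecules, by 12.6 kcal/mol.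

Where does the step lead, once C1-C7 and C6-C9 are in place? The path ends at the bridged product `CC(=O)C1=C[C@H]2OC(=O)[C@@H]1C=C2Cl`. The reaction has a reaction energy of -38.4 kcal/mol at ωB97M-V/def2-TZVP//B3LYP-D3(BJ)/def2-SVP in the gas phase, in electronic energy, between the minima at the two ends of the path. The step shows a reaction energy of -34.6 kcal/mol at B3LYP-D3(BJ)/def2-SVP in the gas phase, in electronic energy, between the minima at the two ends of the path.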